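`C/[N:8]=[N+:9](\C)[N-:2]C(=O)C(F)(F)F.Cl[C:4]#[CH:6]>>C[N:8]1[N:9](C)[N:2](C(=O)C(F)(F)F)[C:4](Cl)=[CH:6]1`

`CCC[N-:2]/[N+:9](C)=[N:8]/C.Cl[C:4]#[CH:6]>>CCC[N:2]1[N:9](C)[N:8](C)[CH:6]=[C:4]1Cl`

Read from left to right, both reactions drawn here are of one class: each is a 1,3-dipolar cycloaddition of an azimine to an alkyne.

A single position separates the two structures: N2 carries a trifluoroacetyl group in the trifluoroacetyl member and a propyl group in the propyl member. In both, the azimine is a chain of three nitrogens, N8, N9 and N2. N8 bears a methyl group and is doubly bonded to N9; N9 bears a second methyl group and a formal positive charge; N2 is singly bonded to N9 and bears a formal negative charge. The partner is the same alkyne in each member, with chlorine on C4 and hydrogen on C6. Two bonds form: N8-C6 and N2-C4. N2 and N8 are the chain ends, and each end takes one alkyne carbon. No bond breaks. N8-N9 drops to a single bond, and C6-C4 drops from a triple to a double bond. The varied group stands directly on N2, an atom that gains a bond. The trifluoroacetyl group is attached through its carbonyl carbon, which also holds a trifluoromethyl group; the propyl group is attached through the end carbon of an unbranched chain of three carbons. Each product is a neutral ring of five atoms, N8, N9, N2, C4 and C6; chlorine stays on C4 and the varied group on N2.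

The energies at both levels rest on the geometries optimised at B3LYP-D3(BJ)/def2-SVP; at 1.0 kcal/mol or less a gap counts as too close to call; for either member a barrier is the height above the separated molecules; the barriers are given in electronic energy, in the gas phase.

At B3LYP-D3(BJ)/def2-SVP, the trifluoroacetyl member has a barrier of 8.3 kcal/mol and the propyl member one of 13.3 kcal/mol; between the two lies a gap of 5.0 kcal/mol, the trifluoroacetyl member being the lower.

The trifluoroacetyl member comes to a barrier of 13.4 kcal/mol at B3LYP-D3(BJ)/def2-TZVP, the propyl member to one of 16.6 kcal/mol, a gap of 3.2 kcal/mol with the trifluoroacetyl member as the lower.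

The change from B3LYP-D3(BJ)/def2-SVP to B3LYP-D3(BJ)/def2-TZVP moves the trifluoroacetyl member's barrier by +5.1 kcal/mol and the propyl member's by +3.3 kcal/mol; the gap between the two, counted as the propyl member's barrier less the trifluoroacetyl member's, changes from +5.0 kcal/mol to +3.2 kcal/mol, by 1.8 kcal/mol.

Over 532 counted pairs, made of 359 reactions of this class, a single barrier moves by a median of 5.1 kcal/mol, the gap of a pair by a median of 0.6 kcal/mol, signs left aside; eight of ten gaps stay within 1.4 kcal/mol; 355 of the pairs have a gap that is called at B3LYP-D3(BJ)/def2-SVP: at B3LYP-D3(BJ)/def2-TZVP the order is kept in 311 of these, turned round in none and too close to call in 44; the count takes in this pair too.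

Turning to a further pair of the class, the gap at B3LYP-D3(BJ)/def2-TZVP is estimated as the gap at B3LYP-D3(BJ)/def2-SVP, plus or minus 1.4 kcal/mol in eight cases of ten; a single barrier is another matter: its median move, 5.1 kcal/mol, is at least twice the gap's, 0.6 kcal/mol; the 1.4 kcal/mol comes from the spread of the gaps' moves and says nothing of the error of either level.

This pair's gap moves by 1.8 kcal/mol, beyond the allowance of 1.4 kcal/mol; and the order stands: the lower barrier is the trifluoroacetyl member's at B3LYP-D3(BJ)/def2-SVP and at B3LYP-D3(BJ)/def2-TZVP.

How often such an estimate holds was counted on some computed cases of the class; for further cases it may hold less often.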